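The question is how high the barrier of this step lies, and how its number moves with the level and the medium. The left side of `O=[c:9]1[o:6][n:5][c:7](-[c:4]2ccc(C3CCC3)o2)[o:1]1>>O=[C:9]=[O:6].c1c[c:4]([N:5]=[C:7]=[O:1])oc1C1CCC1` shows a five-membered ring that carries a furan ring. C9 bears the carbonyl oxygen outside the ring and stands between O6 and O1. N5 is bonded to O6, and C7 stands between N5 and O1. C7 holds the furan through C4, and the far end of the furan bears a cyclobutyl group. As drawn, from left to right, this step is a loss of carbon dioxide from a dioxazolone to an isocyanate (the Lossen type). C4-N5 forms in this step, while C4-C7, N5-O6 and C9-O1 break.

The forecaster reasoned that the weak N5-O6 bond was primed to break. The departure of carbon dioxide should help, since the forecaster judged that molecule exceptionally stable. The furan oxygen should push electron density toward C4 as that carbon moves from C7 to N5. The forecaster argued that changing four bonds at once would push the other way. The forecaster expected a negative reaction energy, because carbon dioxide and the isocyanate would replace a ring with a weak nitrogen-oxygen bond.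

Now for the energies: here the level is ωB97M-V/def2-TZVP//B3LYP-D3(BJ)/def2-SVP in the gas phase, energies are told in electronic energy and a barrier is measured from the reactant at its lowest located minimum, save where something else is named. The saddle point stands at a barrier of 44.0 kcal/mol in electronic energy above the reactant at its lowest located minimum at ωB97M-V/def2-TZVP//B3LYP-D3(BJ)/def2-SVP in the gas phase. As for the height of this saddle point, the blind forecast of 29.0 kcal/mol for the barrier in electronic energy above the reactant at its lowest located minimum at ωB97M-V/def2-TZVP//B3LYP-D3(BJ)/def2-SVP in the gas phase came out 15.0 kcal/mol too low.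

The same structures can be taken to other levels. Keeping the structures of the saddle point and of the minima on both sides as B3LYP-D3(BJ)/def2-SVP gave them, the barrier in electronic energy above the reactant at its lowest located minimum in the gas phase is 40.7 kcal/mol at B3LYP-D3(BJ)/def2-SVP, 48.5 kcal/mol at M06-2X/def2-TZVP, 47.4 kcal/mol at PBE0-D3(BJ)/def2-SVP, 44.6 kcal/mol at ωB97X-D/def2-TZVP and 44.0 kcal/mol at ωB97M-V/def2-TZVP. Each level can then be set against the one that made the geometries. Here, in electronic energy in the gas phase, the change from B3LYP-D3(BJ)/def2-SVP to M06-2X/def2-TZVP//B3LYP-D3(BJ)/def2-SVP raises the barrier, counted from the reactant at its lowest located minimum, by 7.8 kcal/mol. Likewise, in electronic energy in the gas phase, the change from B3LYP-D3(BJ)/def2-SVP to PBE0-D3(BJ)/def2-SVP//B3LYP-D3(BJ)/def2-SVP raises the barrier, counted from the reactant at its lowest located minimum, by 6.7 kcal/mol. For the third comparison, in electronic energy in the gas phase, the change from B3LYP-D3(BJ)/def2-SVP to ωB97X-D/def2-TZVP//B3LYP-D3(BJ)/def2-SVP raises the barrier, counted from the reactant at its lowest located minimum, by 3.9 kcal/mol.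

The medium comes next. In the first continuum case, the barrier, counted from the reactant at its lowest located minimum, falls by 1.4 kcal/mol on the way from the gas phase into a conductor-like polarizable continuum model of acetonitrile, at B3LYP-D3(BJ)/def2-SVP, in electronic energy. The second case uses another model of the same solvent: the barrier, counted from the reactant at its lowest located minimum, falls by 1.8 kcal/mol on the way from the gas phase into the SMD (solvation model based on density) continuum model of acetonitrile, at B3LYP-D3(BJ)/def2-SVP, in electronic energy. The third case changes the solvent: the barrier, counted from the reactant at its lowest located minimum, moves by 0.7 kcal/mol on the way from the gas phase into a conductor-like polarizable continuum model of toluene, at B3LYP-D3(BJ)/def2-SVP, in electronic energy: the two values count as about the same.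

The step leads to carbon dioxide and the isocyanate. The path ends with a reaction energy of -42.2 kcal/mol in electronic energy between the minima at the two ends of the path at ωB97M-V/def2-TZVP//B3LYP-D3(BJ)/def2-SVP in the gas phase. The geometry's own level gives a reaction energy of -46.2 kcal/mol in electronic energy between the minima at the two ends of the path at B3LYP-D3(BJ)/def2-SVP in the gas phase. Separating the products leaves a reaction energy of -39.2 kcal/mol in electronic energy between the separate, relaxed molecules of the two sides at ωB97M-V/def2-TZVP//B3LYP-D3(BJ)/def2-SVP in the gas phase. The blind forecast of -52.0 kcal/mol for the reaction energy in electronic energy between the separate, relaxed molecules of the two sides at ωB97M-V/def2-TZVP//B3LYP-D3(BJ)/def2-SVP in the gas phase came out 12.8 kcal/mol too low.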